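When `COC[C:7](COC)=[C:8]=O.[CH:6]#[CH:3]>>COC[C:7]1(COC)[C:8](=O)[CH:6]=[CH:3]1` runs, which new bond comes first, and how high is the climb?

Good question. Let us take it slowly and start from the drawing, which already tells us a lot. C7 carries two methoxymethyl groups, and each of them reaches C7 through its methylene carbon. Each methylene carbon bears a methoxy group, so the ether oxygens stand two bonds from C7. C7 is double-bonded to C8, and C8 is double-bonded to the oxygen. In the other molecule, C6 and C3 each hold one hydrogen and are joined by a triple bond. Nothing else sits on these four carbons. Two bonds form, C7-C3 and C8-C6. C7-C8 drops to a single bond. C6-C3 is drawn triple on the left and double on the right.

As drawn, from left to right, this step is a [2+2] cycloaddition of a ketene with an alkyne to a cyclobutenone.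

Before any number, ask what a forecaster would say from the structures alone. The forecaster reasoned that C8 was the electrophilic site. It expected the alkyne's electrons to engage C8 first. It argued that C7 would close onto C3 only after the C8-C6 contact had developed and the ketene had bent. The forecaster judged the alkyne to be unactivated, with a strong pi bond. It expected nothing to pull the barrier down. The forecaster pictured the saddle near the middle of the way between complex and product. It concluded that the path would run in two stages with C8-C6 leading.

Now for the conventions: energies are given in electronic energy at B3LYP-D3(BJ)/def2-SVP in the gas phase, unless something else is named, and a barrier is counted from the complex of the two partners. In the same spirit, by bond order is meant the Wiberg bond order in the IAO basis, by charge the IAO charge.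

Let us follow the path, watching the pairs C7 and C3, C8 and C6: at 3% of the stretch of the path in which the bonds change the electronic energy at B3LYP-D3(BJ)/def2-SVP in the gas phase is 19.1 kcal/mol above the complex of the two partners, with C7-C3 at 2.86 Å (bond order 0.01), C8-C6 at 2.26 Å (0.11).

Where does the transition state lie? The transition state lies at 35% of the stretch of the path in which the bonds change. The blind forecast that the transition state would be central holds: the two forming bonds have made 46% of their change in bond order at the transition state, on average: by that measure (under 40% early, over 60% late) it is central; where it lies on the way, in per cent of the stretch, is another measure.

How high is it? The calculation gives a barrier of 37.5 kcal/mol in electronic energy above the complex of the two partners at ωB97M-V/def2-TZVP//B3LYP-D3(BJ)/def2-SVP in the gas phase. Next to that stands a barrier of 32.3 kcal/mol in electronic energy above the complex of the two partners at B3LYP-D3(BJ)/def2-SVP in the gas phase. The blind forecast of 32.0 kcal/mol for the barrier in electronic energy above the complex of the two partners at B3LYP-D3(BJ)/def2-SVP in the gas phase lies 0.3 kcal/mol under the calculated value and counts as a hit.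

Do C8-C6 and C7-C3 change together, or one after the other? The blind forecast that C8-C6 would change before C7-C3 along the path holds: along the path C7-C3 lags behind C8-C6. C8-C6 is half changed at 27% of the stretch of the path in which the bonds change, while C7-C3 is half changed at 54% of that stretch.

Next, the shape of the path: the blind forecast that the path would run in two stages does not hold: along the path the bonds change in one stage.

Return to C7-C3 and C8-C6 once more: at 97% of the stretch of the path in which the bonds change the electronic energy at B3LYP-D3(BJ)/def2-SVP in the gas phase is 1.3 kcal/mol below the complex of the two partners, with C7-C3 at 1.68 Å (bond order 0.89), C8-C6 at 1.49 Å (0.99).

The point at 97% of that stretch is not the path's end: its energy stands 36.1 kcal/mol above the minimum at the product end of the path. The step carries a -37.4 kcal/mol reaction energy in electronic energy between the minima at the two ends of the path at B3LYP-D3(BJ)/def2-SVP in the gas phase.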